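In `CN(C)[C@H]1C[C@H:4]2[CH:5]=[N:1][C@@H:3]1[N:8]=[N:7]2>>CN(C)[C@H]1C[CH:4]=[CH:5][N:1]=[CH:3]1.[N:7]#[N:8]` the bonds to break are C4-N7 and N8-C3, and no bond between two separate atoms is drawn as new. Every other change is one of order. C4-C5 rises to a double bond. C3-N1 rises to a double bond. N1-C5 drops to a single bond. N7-N8 rises to a triple bond.

What holds these atoms in the starting molecule? In `CN(C)[C@H]1C[C@H:4]2[CH:5]=[N:1][C@@H:3]1[N:8]=[N:7]2` two bridgehead carbons, C4 and C3, are joined by three bridges of two atoms each. One bridge is C5 and N1 with the double bond between them. One is N7 and N8 with theirs. The third is a methylene group on C4 and, on C3, a carbon that bears the dimethylamino group. No bond of that third bridge changes.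

What comes out of it? One molecule goes in and two come out. N7 and N8 leave as `N#N`. The remainder is `CN(C)[C@@H]1[CH:3]=[N:1][CH:5]=[CH:4]C1`, a single ring of six atoms, five of them carbon and one nitrogen. Its two double bonds are C4-C5 and C3-N1, and the dimethylamino group stays on its carbon. C3, C4 and C5 each carry one hydrogen on both sides of the arrow, so no hydrogen moves.

As drawn, from left to right, this step is a retro-Diels-Alder loss of dinitrogen from the bicyclic adduct of an azine and an alkene.

Three things are open along the path. How many stages does it have? How high is the barrier, and where does the transition state lie? And where along the path does each of the two breaking bonds reach the midpoint of its change?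

Take the stages now. The path has a single stage.

The barrier calls for energies, and the two breaking bonds call for bond orders. Unless something else is named, an energy here is an electronic energy at B3LYP-D3(BJ)/def2-SVP in the gas phase, and a barrier is counted from the minimum at the reactant end of the path. Charges are IAO charges and bond orders are Wiberg bond orders in the IAO basis.

How high is the barrier? The climb comes out as a barrier in electronic energy above the minimum at the reactant end of the path at B3LYP-D3(BJ)/def2-SVP in the gas phase that comes to 7.3 kcal/mol. Beside it stands a barrier in electronic energy above the minimum at the reactant end of the path at ωB97M-V/def2-TZVP//B3LYP-D3(BJ)/def2-SVP in the gas phase that comes to 10.4 kcal/mol.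

Where on the path does the transition state lie? The transition state comes at 26% of the stretch of the path in which the bonds change, and judged by how far the bond changes have come, the transition state is early. To see where the atoms stand in that region, look at the distance from C4 to N7 and the distance from N8 to C3: at 25% of the stretch of the path in which the bonds change the electronic energy at B3LYP-D3(BJ)/def2-SVP in the gas phase is 7.3 kcal/mol above the minimum at the reactant end of the path, with C4-N7 at 1.86 Å (bond order 0.57), N8-C3 at 1.76 Å (0.62).

Where does each of the two breaking bonds reach the midpoint of its change? C4-N7 reaches half of its change at 32% of the stretch of the path in which the bonds change, and N8-C3 reaches half of its change at 36% of that stretch.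

Look next at the distance from C4 to N7 and the distance from N8 to C3 where the stretch ends, with the nitrogens of the bridge standing apart from C3 and C4: at 100% of the stretch of the path in which the bonds change the electronic energy at B3LYP-D3(BJ)/def2-SVP in the gas phase is 22.1 kcal/mol below the minimum at the reactant end of the path, with C4-N7 at 2.60 Å (bond order 0.04), N8-C3 at 2.46 Å (0.06).

At 100% of that stretch the path is not yet at its end: the energy there lies 11.0 kcal/mol above the minimum at the product end of the path. The calculation gives a reaction energy of -33.1 kcal/mol in electronic energy between the minima at the two ends of the path at B3LYP-D3(BJ)/def2-SVP in the gas phase.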